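`c1ccc([C:6]#[N+:5][CH2-:2])cc1.FC(F)C[C:1]#[CH:3]`

I start with what is drawn. A phenyl ring sits on C6. C6 is triply bonded to N5, which carries the formal positive charge. N5 is joined to C2, a methylene end with the formal negative charge. In the other molecule, C3 is the terminal alkyne carbon and holds a hydrogen. C1 bears a methylene group that leads to a carbon with two fluorines.

The reaction as drawn is `c1ccc([C:6]#[N+:5][CH2-:2])cc1.FC(F)C[C:1]#[CH:3]>>FC(F)C[C:1]1=[CH:3][CH2:2][N:5]=[C:6]1c1ccccc1`.

As drawn, from left to right, this step is a 1,3-dipolar cycloaddition of a nitrile ylide to an alkyne.

The new bonds are C6-C1 and C2-C3. The product holds a five-membered ring.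

What should the climb cost? The forecaster reasoned that the ylide should be very reactive. The forecaster thought the phenyl group would steady the ylide and raise the barrier somewhat. It assumed that the alkyne would be an unactivated partner. The forecaster expected a low barrier. It also reasoned that trading two pi bonds for two sigma bonds should release a great deal of energy from a high-energy ylide.

Now I need numbers. Barriers are counted from the separated molecules; unless something else is named they are given in electronic energy, in the gas phase, at ωB97M-V/def2-TZVP//B3LYP-D3(BJ)/def2-SVP.

The calculation gives a barrier in electronic energy above the separated molecules at ωB97M-V/def2-TZVP//B3LYP-D3(BJ)/def2-SVP in the gas phase that comes to 7.4 kcal/mol.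

The blind forecast of 11.0 kcal/mol for the barrier in electronic energy above the separated molecules at ωB97M-V/def2-TZVP//B3LYP-D3(BJ)/def2-SVP in the gas phase was 3.6 kcal/mol too high.

I take zero-point energy next and find a barrier in electronic energy with zero-point energy above the separated molecules at ωB97M-V/def2-TZVP//B3LYP-D3(BJ)/def2-SVP in the gas phase that comes to 8.1 kcal/mol. Enthalpy brings a barrier in enthalpy above the separated molecules at ωB97M-V/def2-TZVP//B3LYP-D3(BJ)/def2-SVP in the gas phase that comes to 7.9 kcal/mol. Free energy is the next kind, and I write down a barrier in free energy (harmonic, 1 atm) above the separated molecules at ωB97M-V/def2-TZVP//B3LYP-D3(BJ)/def2-SVP in the gas phase that comes to 19.9 kcal/mol. With the low modes treated after Grimme, I have a barrier in free energy (low modes after Grimme, 1 atm) above the separated molecules at ωB97M-V/def2-TZVP//B3LYP-D3(BJ)/def2-SVP in the gas phase that comes to 21.3 kcal/mol.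

The standard state of a free energy for dissolved species is the reference concentration at which each species is counted, a fixed molarity in place of a fixed pressure. On that footing I note a barrier in free energy (harmonic, 1 M) above the separated molecules at ωB97M-V/def2-TZVP//B3LYP-D3(BJ)/def2-SVP in the gas phase that comes to 18.0 kcal/mol. With the low modes treated after Grimme again, I reach a barrier in free energy (low modes after Grimme, 1 M) above the separated molecules at ωB97M-V/def2-TZVP//B3LYP-D3(BJ)/def2-SVP in the gas phase that comes to 19.4 kcal/mol.

Now I keep the geometries and change the level. On the geometries optimised at B3LYP-D3(BJ)/def2-SVP, the saddle point's and those of the minima on both sides, the barrier in electronic energy above the separated molecules in the gas phase comes to 4.7 kcal/mol at B3LYP-D3(BJ)/def2-SVP, 9.5 kcal/mol at B3LYP/6-31G(d), 5.8 kcal/mol at M06-2X/6-31G(d), 4.8 kcal/mol at PBE0-D3(BJ)/def2-TZVP and 7.4 kcal/mol at ωB97M-V/def2-TZVP.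

I compare each with the level of the geometry. Set against B3LYP-D3(BJ)/def2-SVP, B3LYP/6-31G(d)//B3LYP-D3(BJ)/def2-SVP raises the barrier, counted from the separated molecules, by 4.8 kcal/mol, both in electronic energy in the gas phase. Then, set against B3LYP-D3(BJ)/def2-SVP, M06-2X/6-31G(d)//B3LYP-D3(BJ)/def2-SVP raises the barrier, counted from the separated molecules, by 1.1 kcal/mol, both in electronic energy in the gas phase. And set against B3LYP-D3(BJ)/def2-SVP, PBE0-D3(BJ)/def2-TZVP//B3LYP-D3(BJ)/def2-SVP moves the barrier, counted from the separated molecules, by 0.1 kcal/mol, which counts as about the same, both in electronic energy in the gas phase.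

Where does the step lead? The path shows a -91.6 kcal/mol reaction energy in electronic energy between the minima at the two ends of the path at ωB97M-V/def2-TZVP//B3LYP-D3(BJ)/def2-SVP in the gas phase. I note a -87.1 kcal/mol reaction energy in electronic energy between the minima at the two ends of the path at B3LYP-D3(BJ)/def2-SVP in the gas phase. The separated sides show a -95.4 kcal/mol reaction energy in electronic energy between the separate, relaxed molecules of the two sides at ωB97M-V/def2-TZVP//B3LYP-D3(BJ)/def2-SVP in the gas phase.

The blind forecast of -72.0 kcal/mol for the reaction energy in electronic energy between the separate, relaxed molecules of the two sides at ωB97M-V/def2-TZVP//B3LYP-D3(BJ)/def2-SVP in the gas phase was 23.4 kcal/mol too high.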